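Take the step on the board and read it from left to right: `COC(=O)[C:2]1=[CH:7][C@H:1]2[C@H](C(F)(F)C(F)(F)F)C[C@@H:6]1[O:8][C:9]2=O>>COC(=O)[C:2]1=[CH:6]C[C@@H](C(F)(F)C(F)(F)F)[CH:1]=[CH:7]1.O=[C:9]=[O:8]`. The forecaster reasoned that the bridge made of C9 and O8 would leave whole as carbon dioxide, with a cyclohexadiene left behind.

As drawn, from left to right, this step is a retro-Diels-Alder loss of carbon dioxide from the bicyclic adduct of a 2-pyrone and an alkene.

What can you read off the drawing yourself? The six-membered ring runs through C1, C7, C2 and C6 and then two saturated carbons, one of which carries the pentafluoroethyl group. C2 carries the ester group and is double-bonded to C7. C1 and C6 are the bridgeheads. The carbonyl carbon C9 is bonded to C1, O8 is bonded to C6, and O8 and C9 are bonded to each other. Two bonds break, C1-C9 and C6-O8. C1-C7 rises to a double bond, C2-C6 rises to a double bond, O8-C9 rises to a double bond, and C7-C2 drops to a single bond.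

So how far should those two breaking bonds stretch at the transition state? The forecaster reasoned that C6-O8 would be weaker and more polarizable than C1-C9, and it expected C6-O8 to be the more stretched of the two. The forecaster guessed a length for each bond.

Where along the path should the transition state stand? The forecaster argued that a strongly exergonic step would pull it toward the reactant side, but that breaking two sigma bonds at once would hold it back from that end. The forecaster concluded that it would be central.

And the barrier? The forecaster assumed that the ester group on C2 would lower it by spreading charge into the developing diene. The forecaster reasoned that thermal loss of such a bridge would need heating and still go readily, and it guessed a barrier height from that.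

Now to the calculation. What sits at the top of the path? It is a saddle point with a single imaginary frequency of 569i cm-1. How is the motion over that saddle divided? C1-C9 makes up 68% of the stretching of the two breaking bonds in the imaginary mode, and C6-O8 makes up 32% of the stretching of the two breaking bonds in the imaginary mode. Along the path the bonds change in one stage.

Take the carbon-carbon bond: the path opens with C1-C9 at 1.54 Å at the reactant end of the path and reaches C1-C9 at 1.85 Å at the transition state. The forecast of 2.05 Å for C1-C9 came out 0.20 Å too long. Turn to the carbon-oxygen bond, which goes from C6-O8 at 1.45 Å at the reactant end of the path to C6-O8 at 2.12 Å at the transition state. The forecast of 2.20 Å for C6-O8 came out 0.08 Å too long, which counts as a hit.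

How far have these bonds come? You need a scale for that, and here it is: bond orders are Wiberg bond orders in the IAO basis and charges are IAO charges, at B3LYP-D3(BJ)/def2-SVP. The bond order of C6-O8 at the transition state, 0.30, is smaller than that of C1-C9, 0.53. Measured as progress, C1-C9 has covered 43% of the way to its product bond order at the transition state, and C6-O8 has covered 67% of the way to its product bond order. At the transition state, C1-C9 is less advanced than C6-O8. Inside the departing bridge you find an O8-C9 bond order of 1.52 at the transition state. Around the ring the calculation has a C1-C7 bond order of 1.31, a C2-C6 bond order of 1.36 and a C7-C2 bond order of 1.38. On average the two breaking bonds stand at 55% of their change in bond order. For the balance between the two, the calculation reports a synchronicity of 0.78 at the transition state. The blind forecast that the transition state would be central holds: this is a central transition state.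

Time to talk energy, and one convention covers it: what follows is free energy (low modes after Grimme, 1 M) at ωB97M-V/def2-TZVP on geometries from B3LYP-D3(BJ)/def2-SVP in the gas phase wherever nothing else is named, with each barrier counted from the minimum at the reactant end of the path. How does the whole step balance out? The calculation arrives at a reaction energy in free energy (low modes after Grimme, 1 M) between the minima at the two ends of the path at ωB97M-V/def2-TZVP//B3LYP-D3(BJ)/def2-SVP in the gas phase that comes to -12.3 kcal/mol.

Does the medium matter for the climb? Going from the gas phase to the SMD (solvation model based on density) continuum model of acetonitrile at B3LYP-D3(BJ)/def2-SVP, in electronic energy, moves the barrier, counted from the reactant at its lowest located minimum, by 0.7 kcal/mol, which counts as about the same. Going from the gas phase to the SMD (solvation model based on density) continuum model of toluene at B3LYP-D3(BJ)/def2-SVP, in electronic energy, moves the barrier, counted from the reactant at its lowest located minimum, by 0.3 kcal/mol, which counts as about the same.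

And how high is the climb itself, level by level? With the saddle point and the minima on both sides kept as optimised at B3LYP-D3(BJ)/def2-SVP, the barrier in free energy (low modes after Grimme, 1 M) above the minimum at the reactant end of the path in the gas phase comes to 29.5 kcal/mol at B3LYP-D3(BJ)/def2-SVP, 37.8 kcal/mol at M06-2X/6-31G(d), 36.2 kcal/mol at M06-2X/def2-TZVP, 36.5 kcal/mol at ωB97X-D/def2-SVP and 35.8 kcal/mol at ωB97M-V/def2-TZVP. The blind forecast of 29.0 kcal/mol for the barrier in free energy (low modes after Grimme, 1 M) above the minimum at the reactant end of the path at ωB97M-V/def2-TZVP//B3LYP-D3(BJ)/def2-SVP in the gas phase came out 6.8 kcal/mol too low.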